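Notes to self on the fragmentation of `[H]/[N:7]=[C:5](/C)[CH2:6][CH:3](N)[C:2]#C`. Start with the ring, six atoms in all: C2, C3, C6, C5, N7 and H7. Going round it in the reactant, C2 is bonded to C3, C3 to C6, C6 to C5, C5 to N7 by the imine double bond, and N7 carries H7. The only gap in the ring is the one between H7 and C2, the inner carbon of the ethynyl group. With labels the reactant is `C#[C:2][CH:3](N)[CH2:6]/[C:5](C)=[N:7]\[H]`.

Reading off the whole reaction, `C#[C:2][CH:3](N)[CH2:6]/[C:5](C)=[N:7]\[H]>>N[CH:3]=[CH2:6].C[C:5]#[N:7].C#[CH:2]`, three molecules come out of one. C2-H7 forms. Three bonds break: N7-H7, C6-C5 and C3-C2. C3-C6 rises to a double bond, which gives the enamine `[CH2:6]=[CH:3]N`. C5-N7 goes from the imine double bond to the triple bond of the nitrile `C[C:5]#[N:7]`. The ethynyl group leaves with H7 as `C#C`. The amino group on C3 and the methyl group on C5 stay where they are throughout.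

Questions to carry along the path. Where in the stretch of bond changes does the transition state lie? Is the hydrogen handed from N7 to C2 in one motion, or does it leave N7 and arrive at C2 at different times? Which of the two carbon-carbon bonds is cut at which point? How high is the barrier?

Conventions, so that I do not trip over them when rereading: the charges are IAO charges and the bond orders are of Wiberg's kind, in the IAO basis. On energies, unless something else is named, an energy here is an electronic energy at B3LYP-D3(BJ)/def2-SVP in the gas phase, and a barrier is counted from the minimum at the reactant end of the path.

The place to look at is the top of the path, and there the things to check are where H7 stands between N7 and C2, and how much is left of each carbon-carbon bond of the ring. In the calculation, 51% into the stretch of the path in which the bonds change, the electronic energy at B3LYP-D3(BJ)/def2-SVP in the gas phase stands at 66.2 kcal/mol above the minimum at the reactant end of the path; C2-H7 is 1.24 Å long (bond order 0.61), N7-H7 is 1.42 Å long (0.32), C6-C5 is 1.74 Å long (0.69), C3-C2 is 2.41 Å long (0.18).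

On the location of the saddle point, the transition state comes at 51% of the stretch of the path in which the bonds change. By a different yardstick, judged by how far the bond changes have come, the transition state is late.

Now the hydrogen question. Along the path N7-H7 and C2-H7 change together. The midpoints say the same thing in numbers: N7-H7 reaches half of its change at 47% of the stretch of the path in which the bonds change, and C2-H7 reaches half of its change at 47% of that stretch.

Then the two carbon-carbon cuts. As for their sequence, along the path C3-C2 changes before C6-C5. Their midpoints are worth noting down too: C3-C2 reaches half of its change at 31% of the stretch of the path in which the bonds change, while C6-C5 reaches half of its change at 62% of that stretch. At the saddle point itself, at the transition state, C3-C2 is further along than C6-C5.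

Next, the product end of the stretch. What to look at there is what remains of the old bonds around the ring, how long the new bond to H7 is, and what the energy is. The computed path shows that 99% into the stretch of the path in which the bonds change, the electronic energy at B3LYP-D3(BJ)/def2-SVP in the gas phase stands at 41.4 kcal/mol above the minimum at the reactant end of the path; C2-H7 is 1.08 Å long (bond order 0.86), N7-H7 is 1.76 Å long (0.08), C6-C5 is 2.45 Å long (0.08), C3-C2 is 2.79 Å long (0.01).

Finally the height of the barrier. The path's own top corresponds to a 66.2 kcal/mol barrier in electronic energy above the minimum at the reactant end of the path at B3LYP-D3(BJ)/def2-SVP in the gas phase. A single-point energy on the same geometries yields a 75.3 kcal/mol barrier in electronic energy above the minimum at the reactant end of the path at ωB97M-V/def2-TZVP//B3LYP-D3(BJ)/def2-SVP in the gas phase.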